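Two bonds to settle in `Fc1cccc([C:8](=[O:5])[CH2:2][B:9]2OCCCO2)c1>>Fc1cccc([C:8]([O:5][B:9]2OCCCO2)=[CH2:2])c1`: B9-O5 forms and B9-C2 breaks. I read the rest off the drawing. C2-C8 rises to a double bond. C8-O5 drops to a single bond. On the left, C8 is a carbonyl carbon and B9 hangs on the methylene carbon C2. On the right, O5 bridges C8 and B9, and C2 is a methylene end. B9 keeps its two ring oxygens on both sides of the arrow. The aryl ring keeps its fluorine, meta to the ring carbon that carries C8, and I see nothing change there.

As drawn, from left to right, this step is a 1,3-shift of boron from carbon to oxygen in an alpha-boryl ketone.

So the structures are settled. What they leave open is the energy. How high is the saddle point between them? From which minimum do I count it? Does one number stand when the method changes? What does a continuum medium do to it? Where does the step end up? I take these one at a time and commit to each before moving on.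

I need a convention before any number. Unless something else is named, an energy here is an electronic energy at ωB97M-V/def2-TZVP on geometries from B3LYP-D3(BJ)/def2-SVP in the gas phase and a barrier is counted from the reactant at its lowest located minimum.

On that count, the calculation gives the saddle point a barrier of 27.0 kcal/mol in electronic energy above the reactant at its lowest located minimum at ωB97M-V/def2-TZVP//B3LYP-D3(BJ)/def2-SVP in the gas phase. That is one starting point. The path has another: the minimum at its reactant end. From there the computed figure is a barrier of 25.8 kcal/mol in electronic energy above the minimum at the reactant end of the path at ωB97M-V/def2-TZVP//B3LYP-D3(BJ)/def2-SVP in the gas phase. Both numbers describe one saddle point. I keep them apart and carry each with its zero.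

Now the method. Keeping the structures of the saddle point and of the minima on both sides as B3LYP-D3(BJ)/def2-SVP gave them, the barrier in electronic energy above the reactant at its lowest located minimum in the gas phase is 28.4 kcal/mol at B3LYP-D3(BJ)/def2-SVP, 29.7 kcal/mol at B3LYP-D3(BJ)/def2-TZVP, 28.1 kcal/mol at M06-2X/6-311+G(d,p), 30.9 kcal/mol at ωB97X-D/6-311+G(d,p) and 27.0 kcal/mol at ωB97M-V/def2-TZVP.

I take the gaps one by one, each against the method that produced the geometries. Going from B3LYP-D3(BJ)/def2-SVP to B3LYP-D3(BJ)/def2-TZVP//B3LYP-D3(BJ)/def2-SVP, in electronic energy in the gas phase, raises the barrier, counted from the reactant at its lowest located minimum, by 1.3 kcal/mol. For the second comparison, going from B3LYP-D3(BJ)/def2-SVP to M06-2X/6-311+G(d,p)//B3LYP-D3(BJ)/def2-SVP, in electronic energy in the gas phase, moves the barrier, counted from the reactant at its lowest located minimum, by 0.3 kcal/mol: the two values count as about the same. For the third, going from B3LYP-D3(BJ)/def2-SVP to ωB97X-D/6-311+G(d,p)//B3LYP-D3(BJ)/def2-SVP, in electronic energy in the gas phase, raises the barrier, counted from the reactant at its lowest located minimum, by 2.5 kcal/mol.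

That leaves the medium. I swap the empty surroundings for a continuum, one model at a time. At B3LYP-D3(BJ)/def2-SVP, in electronic energy, the SMD (solvation model based on density) continuum model of acetonitrile in place of the gas phase raises the barrier, counted from the reactant at its lowest located minimum, by 1.3 kcal/mol. Beside it, at B3LYP-D3(BJ)/def2-SVP, in electronic energy, a conductor-like polarizable continuum model of toluene in place of the gas phase moves the barrier, counted from the reactant at its lowest located minimum, by 0.5 kcal/mol: the two values count as about the same. And then, at B3LYP-D3(BJ)/def2-SVP, in electronic energy, the SMD (solvation model based on density) continuum model of toluene in place of the gas phase moves the barrier, counted from the reactant at its lowest located minimum, by 0.9 kcal/mol: the two values count as about the same.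

Now the end of the path, where B9 sits on O5.

The step has a reaction energy that comes to -10.3 kcal/mol in electronic energy between the minima at the two ends of the path at B3LYP-D3(BJ)/def2-SVP in the gas phase.

It also has a reaction energy that comes to -9.3 kcal/mol in electronic energy between the minima at the two ends of the path at ωB97M-V/def2-TZVP//B3LYP-D3(BJ)/def2-SVP in the gas phase.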